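In `COCc1cccc([C:8]#[N+:6][S-:7])c1.C[CH:9]=[CH2:3]>>COCc1cccc([C:8]2=[N:6][S:7][CH2:3][C@H:9]2C)c1`, which bonds have to change, and how high is the barrier of that step?

Start with the bonds to be made: C8-C9 forms and S7-C3 forms, so there are two new bonds. No bond breaks outright. Two further bonds stay in place and change as drawn: C8-N6 goes from triple to double, and C9-C3 drops to a single bond.

Now take the partners one at a time. One partner is a nitrile sulfide: an aryl ring carries C8, C8 is triply bonded to N6, and N6 is joined to S7. As drawn, N6 bears a positive formal charge and S7 a negative one, so the chain of three atoms has two ends that can each take a new bond, C8 and S7. The aryl ring also holds a methoxymethyl group, meta to C8, and that group takes no part in the bond changes. The other partner is propene: C9 carries the methyl group, C3 is the methylene end, and the double bond joins them.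

Next, match the ends. The drawing pairs C8 with C9 and S7 with C3, so the methyl group stands on the carbon next to C8, and the sulfur is bonded to the methylene carbon. The product holds a five-membered ring of three carbons, one nitrogen and one sulfur. The nitrogen-sulfur bond stays in the drawing, and the formal charges are gone. C9 now has four different neighbours, namely hydrogen, the methyl group, C8 and C3, so the drawn product has a stereocentre there. The next thing to ask is the height of the saddle point between the complex of the partners and this ring.

Each number in a solvent rests on single points at the gas-phase geometries, in electronic energy at B3LYP-D3(BJ)/def2-SVP, and is set against the gas phase; the barrier is counted from the complex of the two partners; up to 0.5 kcal/mol counts as about the same. For this step the calculation gives a barrier of 13.9 kcal/mol in the gas phase. In acetonitrile the conductor-like model raises the barrier by 1.2 kcal/mol and SMD raises it by 1.3 kcal/mol. In toluene the conductor-like model raises the barrier by 0.6 kcal/mol and SMD raises it by 0.8 kcal/mol. Of the two solvents in the conductor-like model, acetonitrile gives the higher barrier, by 0.6 kcal/mol. The charges are IAO charges. The labelled atoms are C8, N6 and S7 of the nitrile sulfide and C9 and C3 of propene, and at them C8-C9 and S7-C3 form, C8-N6 goes from triple to double, and C9-C3 drops to a single bond. At the transition state the labelled atoms bear about as much charge, signs aside, as at the reactant end of the path. Take 100 steps computed alike whose labelled atoms bear about as much charge, signs aside, at the transition state: acetonitrile in the conductor-like model lowers the barrier in 46 of them, leaves it about the same in 36 and raises it in 18; this step is among the 18 with the higher barrier; in SMD acetonitrile raises this step's barrier.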